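The reaction `O=[S@@:1]1[CH2:7][CH:9]=[CH:5][CH2:4][O:8]1>>O=[S:1]=[O:8].[CH2:7]=[CH:9][CH:5]=[CH2:4]` starts from a six-membered ring in which S1 carries an exocyclic oxygen and is drawn as a stereocentre, with the ring oxygen O8 on one side and the methylene carbon C7 on the other. O8 is in turn bonded to a second methylene carbon, C4, and the ring double bond between C9 and C5 stands next to both methylene carbons. C9 and C5 bear one hydrogen each. The step drawn here, read from left to right, is a retro-hetero-Diels-Alder loss of sulfur dioxide from a sultine to a diene. Two bonds break: C7-S1, between carbon and sulfur, and C4-O8, between carbon and oxygen. The ring is then open at two places, and two molecules stand where there was one. C7-C9 rises to a double bond, C5-C4 rises to a double bond, and C9-C5 drops to a single bond, which gives an open chain of four carbons with a methylene group at each end. O8-S1 rises to a double bond, and S1 now bears two doubly bonded oxygens and no carbon.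

In this class one molecule passes through the saddle point; its barriers here are measured from the reactant at its lowest located minimum, at B3LYP-D3(BJ)/def2-SVP, on that level's own geometries and harmonic frequencies, the gas ideal at 1 atm, 298.15 K. This step's numbers are for its exo transition state. To the electronic barrier are added the changes in zero-point energy and thermal enthalpy and the entropy term, which is minus the temperature times the change in entropy. The electronic barrier of this step, 21.2 kcal/mol, becomes 19.2 kcal/mol in free energy: the correction amounts to -2.0 kcal/mol. One molecule keeps its translation and nearly all its rotation: the entropy term alone comes to -0.4 kcal/mol. Over 324 counted steps of the class: a median correction of -1.9 kcal/mol, -2.3 kcal/mol to -1.2 kcal/mol for four in five; this step's correction lies inside that range. On a further step of the class take 1.9 kcal/mol off the electronic barrier and keep a margin of 0.7 kcal/mol: that held in at least four of five counted steps. For this step the median correction gives 19.3 kcal/mol, the computed barrier 19.2 kcal/mol: a gap of 0.1 kcal/mol, inside the margin.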